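Notes to self on the acetyl shift in `C#CC(=O)C(C)=O`. What the forecaster could see: the two drawn structures, the list of bonds that change, the level and the medium. What it could not see: any number from the calculation. The labelled reaction is `C[C:1](=O)[C:6](=O)[C:3]#[CH:4]>>C[C:1](=O)[CH:4]=[C:3]=[C:6]=O`.

Reading the drawings myself. In the reactant C1 is the acetyl carbon and is bonded to C6, the other carbonyl carbon. C6 carries C3, and C3 is triply bonded to C4, which holds the one alkyne hydrogen. In the product C1 sits on C4. C1-C4 forms and C6-C1 breaks. C6-C3 rises to a double bond and C3-C4 drops to a double bond, which gives the cumulated chain that finishes in the oxygen on C6. The hydrogen stays on C4 in both drawings. The reacting atoms C1, C6, C3 and C4 make a ring of four at the saddle point.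

Now the forecast, retold briefly. The forecaster reasoned that C1 would have to be partly bonded to C6 and to C4 at once. It reasoned that the alkyne would have to bend strongly to allow this. The forecaster argued that two strong carbon-carbon bonds would stand partly made in the same arrangement, so the barrier should be high. It thought the carbonyl group on C1 and the oxygen on C6 could give some help. The forecaster judged that the two sides should differ little in energy. The forecaster concluded that the transition state should therefore be central. It expected the two partial bonds to be close in length, and it expected the forming one to be the longer of the two.

Next, what the calculation gives, geometry before energy. The saddle point shows C1-C4 at 1.97 Å and C6-C1 at 1.92 Å at the transition state. For the electronic side a convention is needed: the charges are IAO charges and the bond orders are of Wiberg's kind, in the IAO basis, at B3LYP-D3(BJ)/def2-SVP on the data set's geometries. The four-membered ring then has a C1-C4 bond order of 0.42 at the transition state and a C6-C1 bond order of 0.41. The other two ring bonds show a C6-C3 bond order of 1.26 and a C3-C4 bond order of 2.07. On how far each has come: C1-C4 has made 41% of its change in bond order, and C6-C1 has made 56% of its change in bond order. As a mean, on average the two forming and breaking bonds stand at 48% of their change in bond order. The calculation also gives a synchronicity of 0.84 at the transition state. The charges put C1 with a charge of 0.39 e at the transition state next to C4 with a charge of -0.21 e.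

Now the energies, and the convention for them: the level is B3LYP-D3/TZVP in the gas phase and the energies are given in electronic energy, unless something else is named; a barrier is counted from the reactant as the data set optimised it on its own. The energies are the RGD1 data set's own, at B3LYP-D3/TZVP; the set assigned the saddle point to this reaction with a trained classifier and reports no path followed from it at a DFT level; bond orders and charges are ours, at B3LYP-D3(BJ)/def2-SVP on the data set's geometries. The calculation gives a barrier of 59.1 kcal/mol in electronic energy at B3LYP-D3/TZVP in the gas phase (above the reactant as the data set optimised it on its own). Between the two sides it gives a reaction energy of -6.9 kcal/mol in electronic energy at B3LYP-D3/TZVP in the gas phase (between the molecules of the two sides, each as the data set optimised it on its own). For the way back it gives a reverse barrier of 66.0 kcal/mol in electronic energy at B3LYP-D3/TZVP in the gas phase (above the product as the data set optimised it on its own).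

Verdicts, item by item. The blind forecast of 2.05 Å for C1-C4 at the transition state came out 0.08 Å too long, which counts as a hit. The forecast of 1.95 Å for C6-C1 came out 0.03 Å too long, which counts as a hit. On the character of the saddle point: the blind forecast that the transition state would be central holds: this is a central transition state. On the height: the blind forecast of 52.0 kcal/mol for the barrier in electronic energy at B3LYP-D3/TZVP in the gas phase (above the reactant as the data set optimised it on its own) came out 7.1 kcal/mol too low.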